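You start where the forecaster started. It could see the two structures, the bonds that change, the level, the medium and what was asked. It could see no number from the calculation: no energy, no length, no bond order. So what does a drawing give you? It gives you two molecules, and you should read them slowly.

Partner A is `O=[C:8]=[CH:6]F`, which bears C6 and C8, and partner B is `[O:3]=[CH:1]c1ccc(C(F)(F)F)cc1`, which bears C1 and O3. In partner A, C8 carries a doubly bonded oxygen and is double-bonded to C6, which bears the fluorine. In partner B, C1 is double-bonded to O3 and joined to a benzene ring that carries the trifluoromethyl group. Two bonds form, C6-C1 and C8-O3. C6-C8 drops to a single bond, and C1-O3 drops to a single bond. The product holds a four-membered ring.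

What should happen on the way there? The forecaster reasoned that C8 would be the electrophilic end of partner A and that C6 would have nucleophilic character. It thought the fluorine should keep C6 reasonably nucleophilic and make C8 more electrophilic. It reasoned that the trifluoromethyl group would make C1 a better electrophile and O3 a poorer donor toward C8. The forecaster concluded that the formation of C8-O3 would be somewhat slowed and that the two new bonds would draw closer in timing. It expected C8-O3 to stay the more advanced bond and C6-C1 to be noticeably longer. The forecaster concluded that one bond well along and one less developed should make the transition state central. The forecaster argued that organising two molecules into one ring should bring charge separation and an entropic penalty, and that both should go into the barrier.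

Now to the calculation. Which pairing of orbitals lies closer? The gap from the HOMO of partner A to the LUMO of partner B at B3LYP-D3(BJ)/def2-SVP, 4.1 eV, is smaller than the gap from the HOMO of partner B to the LUMO of partner A at B3LYP-D3(BJ)/def2-SVP, 5.2 eV.

Go next to the saddle point, which has a single imaginary frequency of 360i cm-1. Take C6-C1. The path ends with a C6-C1 distance of 1.55 Å at the product end of the path, and the optimised saddle point has a C6-C1 distance of 2.47 Å at the transition state. The forecast of 2.25 Å for C6-C1 was 0.22 Å too short.

What about the other new bond? The path ends with a C8-O3 distance of 1.37 Å at the product end of the path, and the saddle point has a C8-O3 distance of 1.79 Å at the transition state. The forecast of 1.85 Å for C8-O3 was 0.06 Å too long, which counts as a hit.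

How do these atoms move in the imaginary mode? Of the stretching of the two forming bonds in the imaginary mode, C8-O3 makes up 88%.

Lengths are one measure, and bond orders give you another. By bond order is meant the Wiberg bond order in the IAO basis, by charge the IAO charge, at B3LYP-D3(BJ)/def2-SVP. At the saddle point you find a bond order of 0.20 for C6-C1 at the transition state and a bond order of 0.42 for C8-O3. The two bonds already present in the partners stand at a bond order of 1.39 for C6-C8 and a bond order of 1.40 for C1-O3. Along the path the bonds change in one stage.

How far have the forming bonds come? C6-C1 has covered 21% of the way to its product bond order at the transition state, and C8-O3 has covered 40% of the way to its product bond order. On average the two forming bonds stand at 30% of their change in bond order, with a synchronicity of 0.69 at the transition state. So where on the path does the saddle point stand? The blind forecast that the transition state would be central does not hold: the saddle point is early.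

That leaves the energy of the step. Unless something else is named, an energy here is a free energy (harmonic, 1 atm) at ωB97M-V/def2-TZVP on geometries from B3LYP-D3(BJ)/def2-SVP in the gas phase, and a barrier is counted from the separated molecules. Between the two ends of the step, the calculation gives a -24.6 kcal/mol reaction energy in free energy (harmonic, 1 atm) between the separate, relaxed molecules of the two sides at ωB97M-V/def2-TZVP//B3LYP-D3(BJ)/def2-SVP in the gas phase. And the climb to the saddle point? With the saddle point and the minima on both sides kept as optimised at B3LYP-D3(BJ)/def2-SVP, the barrier in free energy (harmonic, 1 atm) above the separated molecules in the gas phase comes to 21.8 kcal/mol at B3LYP-D3(BJ)/def2-SVP, 24.3 kcal/mol at B3LYP-D3(BJ)/def2-TZVP, 28.7 kcal/mol at ωB97X-D/6-311+G(d,p), 26.7 kcal/mol at ωB97X-D/def2-SVP and 27.1 kcal/mol at ωB97M-V/def2-TZVP. The blind forecast of 35.0 kcal/mol for the barrier in free energy (harmonic, 1 atm) above the separated molecules at ωB97M-V/def2-TZVP//B3LYP-D3(BJ)/def2-SVP in the gas phase was 7.9 kcal/mol too high.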